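Reading this as a synthetic chemist, I start with what sits on the reacting atoms: `CC(=O)[C:1]#[N+:2][O-:7].CC[C:4]#[CH:3]>>CC[c:4]1[c:1](C(C)=O)[n:2][o:7][cH:3]1`. As drawn, from left to right, this step is a 1,3-dipolar cycloaddition of a nitrile oxide to an alkyne.

The nitrile oxide is `CC(=O)[C:1]#[N+:2][O-:7]`. Its carbon, C1, carries an acetyl group, with the ketone carbonyl joined straight to C1, and it bears no hydrogen. C1 is triple-bonded to N2, which is drawn with a formal plus charge. N2 carries O7, which is drawn with a formal minus charge. The reacting part of this molecule is a chain of three atoms, C1, N2 and O7, with the acetyl group on its carbon end and nothing on its oxygen end. The carbonyl of the acetyl group is drawn the same on both sides of the arrow.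

The alkyne is `CC[C:4]#[CH:3]`. It is a terminal alkyne: C3 carries one hydrogen and C4 carries an ethyl group, so the two ends of the triple bond are different.

Two bonds form, and no bond breaks as drawn. C1-C4 is a new carbon-carbon bond, joining the carbon with the acetyl group to the carbon with the ethyl group. O7-C3 is a new carbon-oxygen bond, joining the oxygen end of the nitrile oxide to the carbon with the hydrogen. C1-N2 and C4-C3 are each drawn triple in the starting molecules and as ring bonds in the product. N2-O7 is drawn as a single bond on both sides.

The product, `CC[c:4]1[c:1](C(C)=O)[n:2][o:7][cH:3]1`, is a new ring of five atoms with no formal charges, carrying the acetyl group on C1, the ethyl group on C4 and the hydrogen on C3.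

In this class two molecules meet at the saddle point; level, geometries and harmonic frequencies: B3LYP-D3(BJ)/def2-SVP, gas phase; both barriers count from the separated molecules. Added here is the change in zero-point energy, the energy that a molecule's vibrations keep even at absolute zero. In electronic energy 8.6 kcal/mol, with zero-point energy 9.2 kcal/mol: this reaction's correction comes to +0.6 kcal/mol. Over 118 counted reactions of the class: a median of +0.6 kcal/mol, +0.3 kcal/mol to +1.0 kcal/mol for four in five. What to try on a further reaction of the class: add 0.6 kcal/mol, allow a margin of 0.4 kcal/mol; at least four cases in five stayed inside that. Here: 8.6 kcal/mol plus 0.6 kcal/mol makes 9.2 kcal/mol, against 9.2 kcal/mol computed: 0.0 kcal/mol apart, inside the margin.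

How often such an estimate holds was counted on some computed cases of the class; for further cases it may hold less often.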